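The groups at the reacting atoms can be read off the reaction as drawn, `C/[N:4]=[N+:2](\C)[N-:1]C(=O)C(F)(F)F.C[Se][CH:5]=[CH2:8]>>C[Se][C@H:5]1[N:1](C(=O)C(F)(F)F)[N:2](C)[N:4](C)[CH2:8]1`. The nitrogen partner, `C/[N:4]=[N+:2](\C)[N-:1]C(=O)C(F)(F)F`, is a chain of three nitrogen atoms, N4, N2 and N1. N4 carries a methyl group and is joined to N2 by a double bond. N2, the central atom of the chain, carries a second methyl group and a formal positive charge. N1 carries the formal negative charge and a trifluoroacetyl group: the carbonyl carbon is bonded directly to N1, and its other carbon neighbour bears three fluorine atoms. The alkene, `C[Se][CH:5]=[CH2:8]`, has its carbon-carbon double bond between C5 and C8. C5 carries one hydrogen and a selenium atom, and that selenium carries a methyl group. C8 is a methylene end with two hydrogens. Of the four atoms at the ends of the two reacting units, N4 thus bears a methyl group, N1 an acyl group, C5 selenium, and C8 hydrogen alone.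

As drawn, from left to right, this step is a 1,3-dipolar cycloaddition of an azimine to an alkene.

Two bonds form, N4-C8 and N1-C5. This pairing joins the methyl-bearing end of the nitrogen chain to the methylene end of the alkene, and the acyl-bearing end of the chain to the selenium-bearing carbon. N4-N2 drops to a single bond, and C8-C5 drops to a single bond. N2-N1 is drawn as a single bond on both sides of the arrow. Every pair of atoms bonded in the two partners stays bonded in the product, `C[Se][C@H:5]1[N:1](C(=O)C(F)(F)F)[N:2](C)[N:4](C)[CH2:8]1`. This product has a ring of five members, made up of N1, N2, N4, C8 and C5, with the three nitrogen atoms in a row. The formal charges on N2 and N1 are gone, and the product is drawn neutral at every atom. Each nitrogen keeps its group: methyl on N4 and N2, trifluoroacetyl on N1, with the carbonyl group and the fluorine atoms outside the ring. The methylselanyl group stays on C5, whose four neighbours in the product are hydrogen, selenium, N1 and C8; the drawing gives C5 one defined configuration. C8 is now a ring methylene between C5 and N4. At the saddle point the reacting atoms form a ring of five atoms, and the transition state is endo.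

Energies are electronic, at B3LYP-D3(BJ)/def2-SVP in the gas phase, counted from the complex of the two partners; how far a bond has come means the share made of its change in Wiberg bond order between the path's two ends. This step's barrier is 12.2 kcal/mol and its reaction energy -33.1 kcal/mol. The saddle point has N4-C8 at 2.00 Å (bond order 0.47) and N1-C5 at 2.21 Å (bond order 0.32). 39%: so far, on the mean, the two forming bonds have come at the saddle point; over 45 steps of the class, computed alike, the median is 39%, and the middle eight tenths run from 35% to 41%: this step lies inside that span. Halved at the median of their reaction energies, -26.9 kcal/mol, these steps show a median of 38% at the saddle points of the more downhill half and of 40% in the other half: in this class the bonds have come less far at the saddle points of the more downhill steps; this step is of the more downhill half. Taken class by class, 87 classes computed alike: the classes' saddle points lie at a median of 27% in the third with the most downhill median reaction energies (-107.9 kcal/mol to -31.5 kcal/mol), 39% in the middle third, 51% in the third at the uphill end (-9.5 kcal/mol to +39.7 kcal/mol); this step's class, at -26.9 kcal/mol, belongs to the middle third; for related steps textbooks know this direction, the more downhill the earlier the saddle point, as the Hammond postulate. A next step of this step's class has 4 points to allow for around the class's median: eight of ten or more of its steps keep within that; less far the more downhill that next step is.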